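`Br/[CH:9]=[CH:6]/[CH:3]=[CH2:1].CCC(=O)/[CH:4]=[CH:2]/C`

Two bonds have to be made, C1-C2 and C4-C9, in this step: `Br/[CH:9]=[CH:6]/[CH:3]=[CH2:1].CCC(=O)/[CH:4]=[CH:2]/C>>CCC(=O)[C@@H:4]1[C@@H:9](Br)[CH:6]=[CH:3][CH2:1][C@H:2]1C`. On the board, the chain of C1, C3, C6 and C9 carries the bromine on C9. The double bond C2-C4 carries the methyl group on C2 and the propanoyl group on C4. Along the way, C1-C3 drops to a single bond, C6-C9 drops to a single bond, C2-C4 drops to a single bond, and C3-C6 rises to a double bond. As drawn, from left to right, this step is a Diels-Alder reaction.

At the saddle point the reacting atoms form a ring of six atoms, and the transition state is exo, with the propanoyl carbonyl group s-cis to the double bond C2-C4. We have the saddle point and the minima on both sides optimised at B3LYP-D3(BJ)/def2-SVP in gas phase, and every other level is a single point on those geometries. So we have two questions for the board. What does each of the other levels do to the barrier? And how high is the barrier at each of them?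

Energies are given in electronic energy at B3LYP-D3(BJ)/def2-SVP in the gas phase and a barrier is counted from the separated molecules, unless something else is named.

We begin with the dispersion term inside the level of the geometries: at B3LYP-D3(BJ)/def2-SVP, in electronic energy, the D3(BJ) dispersion term lowers the barrier, counted from the separated molecules, by 12.6 kcal/mol. We then change method and basis set at once, and set against B3LYP-D3(BJ)/def2-SVP, M06-2X/6-31G(d)//B3LYP-D3(BJ)/def2-SVP raises the barrier, counted from the separated molecules, by 3.0 kcal/mol; both barriers are in electronic energy in the gas phase. Now we keep that method and change the basis set, and set against B3LYP-D3(BJ)/def2-SVP, M06-2X/def2-TZVP//B3LYP-D3(BJ)/def2-SVP raises the barrier, counted from the separated molecules, by 6.2 kcal/mol; both barriers are in electronic energy in the gas phase. One method remains, and it uses the basis set of the optimisation: set against B3LYP-D3(BJ)/def2-SVP, ωB97X-D/def2-SVP//B3LYP-D3(BJ)/def2-SVP raises the barrier, counted from the separated molecules, by 4.3 kcal/mol; both barriers are in electronic energy in the gas phase.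

With the shifts written down, we turn to the barriers themselves, in the same order. The calculation starts us at a 10.0 kcal/mol barrier above the separated molecules, in electronic energy at B3LYP-D3(BJ)/def2-SVP in the gas phase. Beside it we write a 22.6 kcal/mol barrier above the separated molecules, in electronic energy at B3LYP/def2-SVP//B3LYP-D3(BJ)/def2-SVP in the gas phase. The next line on the board has a 13.0 kcal/mol barrier above the separated molecules, in electronic energy at M06-2X/6-31G(d)//B3LYP-D3(BJ)/def2-SVP in the gas phase. Under that we put a 16.2 kcal/mol barrier above the separated molecules, in electronic energy at M06-2X/def2-TZVP//B3LYP-D3(BJ)/def2-SVP in the gas phase. The list closes with a 14.3 kcal/mol barrier above the separated molecules, in electronic energy at ωB97X-D/def2-SVP//B3LYP-D3(BJ)/def2-SVP in the gas phase.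

Now the other end of the path: what separates the two sides of the step? We go through the levels once again and begin with a -45.2 kcal/mol reaction energy between the separate, relaxed molecules of the two sides, in electronic energy at B3LYP-D3(BJ)/def2-SVP in the gas phase. Beside it stands a -33.8 kcal/mol reaction energy between the separate, relaxed molecules of the two sides, in electronic energy at B3LYP/def2-SVP//B3LYP-D3(BJ)/def2-SVP in the gas phase. Next comes a -51.0 kcal/mol reaction energy between the separate, relaxed molecules of the two sides, in electronic energy at M06-2X/6-31G(d)//B3LYP-D3(BJ)/def2-SVP in the gas phase. Under that we write a -44.9 kcal/mol reaction energy between the separate, relaxed molecules of the two sides, in electronic energy at M06-2X/def2-TZVP//B3LYP-D3(BJ)/def2-SVP in the gas phase. The board ends with a -52.0 kcal/mol reaction energy between the separate, relaxed molecules of the two sides, in electronic energy at ωB97X-D/def2-SVP//B3LYP-D3(BJ)/def2-SVP in the gas phase.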